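Here is the pair, and here is the step as drawn: `[C:2]1(=[N:5]/O)/CN(C[CH:7]1)C([C@@H]1C[C@@H](CN1)SC1=C(C(=O)O)N2C([C@H]([C@@H](C)O)[C@H]2[C@H]1C)=O)=O.N#C[CH:1]=[CH2:8]>>C(C1N2[C@@H]([C@H](C2=O)[C@H](O)C)[C@@H](C)C=1S[C@@H]1CN[C@H](C(N2C/[C:2]([C@H:7](C2)[CH2:8][CH:1]C#N)=[N:5]\O)=O)C1)(O)=O`. The forecaster thought of a carbon radical meeting an electron-poor alkene. The step is an attack of a carbon radical on an alkene with an acceptor group.

I read the drawing for myself. One bond forms, C7-C8. C8-C1 becomes single. In the reactant the odd electron is drawn on C7, beside the oxime carbon C2. In the product it is drawn on C1, beside the cyano group. That settles what I must follow. Now I go through the reasoning behind the forecast, one step at a time.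

The forecaster reasoned that the spin on C7 would be shared with the carbon-nitrogen double bond toward N5. It expected that spin to localize on C7 at the transition state. That should raise the barrier above that of a simple alkyl radical. Then came the opposing factor. The forecaster argued that the cyano group would make the alkene a good acceptor. The radical should keep some nucleophilic character, and polar assistance should help. Attack at the methylene end C8 should also cost little. The carbapenem side chain should play hardly any direct role. The forecaster assumed that the partners would have paid for coming together, so tightening should add only a small amount to the electronic barrier. That gave it a number for the free energy barrier.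

Next came the geometry. The forecaster expected a moderately exothermic addition. It reasoned that both radicals would be stabilized, so the driving force should be smaller than for an unstabilized alkyl radical. It concluded that the transition state should be early, though not extremely so. That gave it a length for the forming bond.

The forecast is complete. I turn to the calculation, and I take the energy before the geometry.

The scale is gas-phase free energy (low modes treated after Grimme, 298 K, 1 atm), from the complex of both partners. The neural network potential OrbMol v2 gave both geometries and energies.

The calculation finds a barrier of 17.7 kcal/mol. The blind guess of 11.0 kcal/mol for the barrier came out 6.7 kcal/mol too low. The barrier starts from a single conformer and arrangement of the partners, and a lower one is not ruled out.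

For the step as a whole, next comes a -8.1 kcal/mol reaction energy between the minima at either end.

Now the bonds, one at a time. I begin with the alkene bond, which shows C8-C1 measuring 1.33 Å in the path's first minimum, a C8-C1 distance of 1.37 Å at the saddle point and a C8-C1 distance of 1.49 Å at the end of the path.

I move to the link between the radical carbon and the oxime carbon. Here I find C2-C7 measuring 1.37 Å at the start of the path, a C2-C7 distance of 1.43 Å at the transition state and a C2-C7 distance of 1.51 Å at the path's end.

Then comes the oxime's carbon-nitrogen bond, with C2-N5 at 1.33 Å at the path's reactant end, a C2-N5 distance of 1.28 Å at the transition state and a C2-N5 distance of 1.26 Å at the path's product end.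

One bond remains, the new one. The optimised structures have C7-C8 measuring 1.54 Å at the product end and a C7-C8 distance of 2.16 Å at the saddle point. The forecast of 2.27 Å for C7-C8 turned out 0.11 Å too long. The potential was built to copy ωB97M-V with def2-TZVPD.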